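`C[C:1](=[O:3])[CH:10]=[C:7]=[O:8].FC(F)(F)[C:5]#[CH:2]>>C[c:1]1[o:3][c:5](C(F)(F)F)[cH:2][c:7](=[O:8])[cH:10]1`

`C[C:1](=[O:3])[CH:10]=[C:7]=[O:8].CC(C)[C:5]#[CH:2]>>CC(C)[c:5]1[o:3][c:1](C)[cH:10][c:7](=[O:8])[cH:2]1`

The two reactions drawn here belong to one class: read from left to right, each is a [4+2] cycloaddition of an alpha-oxoketene with an alkyne to a 4H-pyran-4-one.

The one change between the trifluoromethyl member and the isopropyl member is the group on C5 of the alkyne; every other atom is the same in the two drawings. The alpha-oxoketene is common to both: C1 carries a methyl group and a ketone oxygen, O3, and is joined through C10 to the ketene carbon C7, which bears O8. The alkyne has C2 at its open end, with a hydrogen, and C5 at its substituted end. Two bonds form in each reaction, O3-C5 and C7-C2, and no bond breaks outright. The remaining changes are in bond type: O3-C1 drops to a single bond, C1-C10 rises to a double bond, C10-C7 drops to a single bond, and the C5-C2 triple bond becomes a double bond. The changed group stands directly on a reacting atom: C5 gains the new bond to O3. Each product holds a six-membered ring with one oxygen in it. There the group sits on the ring carbon next to the ring oxygen, the methyl group on C1 lies on the other side of that oxygen, and O8 remains on C7 as the ring ketone.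

No structure is optimised anew for the other kind of energy: geometries and harmonic frequencies are those of B3LYP-D3(BJ)/def2-SVP; the numbers compared are barriers at B3LYP-D3(BJ)/def2-SVP in the gas phase; either member's barrier starts from the separated molecules; a gap is called only where it is larger than 1.0 kcal/mol; for the free energies every molecule counts as an ideal gas at 1 atm and 298.15 K; the free energy, unlike the electronic energy, counts that two separate molecules give up free motion to reach one saddle point. In electronic energy, the trifluoromethyl member has a barrier of 14.7 kcal/mol and the isopropyl member one of 11.2 kcal/mol, a gap of 3.5 kcal/mol with the isopropyl member as the lower. In free energy the calculation gives 27.4 kcal/mol for the trifluoromethyl member and 24.3 kcal/mol for the isopropyl member; between the two lies a gap of 3.1 kcal/mol, the isopropyl member being the lower. From electronic energy to free energy the trifluoromethyl member's barrier moves by +12.7 kcal/mol and the isopropyl member's by +13.1 kcal/mol; taken as the isopropyl member's barrier less the trifluoromethyl member's, the gap is -3.5 kcal/mol in electronic energy and -3.1 kcal/mol in free energy, a move of 0.4 kcal/mol. With 301 pairs of 218 reactions of this class counted, barriers move by 12.7 kcal/mol in the median, gaps by 0.5 kcal/mol, each taken without its sign; in eight of ten pairs the gap moves by 0.8 kcal/mol at most; of the 196 pairs whose gap is called in electronic energy, the order in free energy is the same in 170, the reverse in none and too close to call in 26; this pair is one of those counted. Should a further pair of this class come up, what the gap is in electronic energy serves as the estimate in free energy, and eight of ten stay within 0.8 kcal/mol of that; a single barrier is another matter: its median move, 12.7 kcal/mol, is at least twice the gap's, 0.5 kcal/mol; these numbers are on the change of the kind of energy alone, not on how true the harmonic treatment is. With 0.4 kcal/mol, the move of this pair's gap lies within the allowance of 0.8 kcal/mol; the order of the two holds, with the isopropyl member the lower in electronic energy as in free energy.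

How often such an estimate holds was counted on some computed cases of the class; for further cases it may hold less often.

B3LYP-D3(BJ)/def2-SVP puts the electronic barriers too low: on the same geometries ωB97M-V/def2-TZVP gives 22.7 kcal/mol for the trifluoromethyl member and 19.2 kcal/mol for the isopropyl member.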